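Look at what sits on the reacting atoms in `N#CC[C@H:8]1[CH2:9][C:7](=O)[CH2:6]1>>N#CC[CH:8]=[CH2:6].O=[C:7]=[CH2:9]`: C7 carries the carbonyl oxygen, C8 carries one hydrogen and a methylene bearing the cyano group, and C6 and C9 each carry two hydrogens. As drawn, from left to right, this step is a [2+2] cycloreversion of a cyclobutanone to a ketene and an alkene. What is the molecule on the left? It is `N#CC[CH:8]1[CH2:9][C:7](=O)[CH2:6]1`, a cyclobutanone in which C7 is bonded to C6 and C9, and C8 is bonded to the same two atoms. What stands on the right? You find two molecules: `[CH2:6]=[CH:8]CC#N`, an alkene made of C8 and C6 with the cyano-bearing methylene on C8, and `[CH2:9]=[C:7]=O`, the ketene made of C7, C9 and the oxygen. Which bonds are gone? C9-C8 breaks, and C6-C7 breaks. Which are new? No new pair of atoms is joined; C8-C6 rises to a double bond, and C9-C7 rises to a double bond. Reaction energies are differences between the separate, relaxed molecules of the two sides; one set of geometries, optimised at B3LYP-D3(BJ)/def2-SVP, serves both levels; electronic energies in the gas phase are used throughout. The reaction energy of this step is 24.7 kcal/mol at M06-2X/def2-TZVP, 26.9 kcal/mol at ωB97M-V/def2-TZVP: a shift of +2.2 kcal/mol. Among the 53 steps counted for this class, the shift has a median of +2.3 kcal/mol, eight of ten from +2.0 kcal/mol to +2.7 kcal/mol; this step is among those counted and lies inside that span. On a further step of the class, the class's rule gives that step's reaction energy at ωB97M-V/def2-TZVP as the one at M06-2X/def2-TZVP plus 2.3 kcal/mol, with a margin of 0.4 kcal/mol, that span's farthest reach from its median; the margin tells how well the one level can stand in for the other in this class, not how accurate either is. Worked on this step, 24.7 kcal/mol plus 2.3 kcal/mol makes 27.0 kcal/mol, where ωB97M-V/def2-TZVP gives 26.9 kcal/mol, a gap of 0.1 kcal/mol, inside the margin.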